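`CC[C:9]1(CC)[N:5]=[N:8][C:1](CC#N)(CC#N)[S:7]1`

The bonds to be broken are C9-N5 and N8-C1, and no bond has to be made between atoms that stand apart in the reactant: `CC[C:9]1(CC)[N:5]=[N:8][C:1](CC#N)(CC#N)[S:7]1>>CC[C:9](CC)=[S+:7][C-:1](CC#N)CC#N.[N:5]#[N:8]`.

The step drawn here, read from left to right, is a loss of dinitrogen from a 2,5-dihydro-1,3,4-thiadiazole to a reactive thiocarbonyl ylide, which goes on to a thiirane in the Barton-Kellogg olefination.

What is the reactant? `CCC1(CC)N=NC(CC#N)(CC#N)S1` is a single molecule built on a five-membered ring of two carbons, two nitrogens and one sulfur.

How are the ring atoms joined? S7 is bonded to both C9 and C1, C9 carries N5, C1 carries N8, and a double bond links N5 to N8.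

What sits on the two ring carbons? C9 bears two ethyl groups. C1 bears two cyanomethyl groups, each attached through its methylene end and ending in a cyano group. Neither C9 nor C1 carries a hydrogen.

What stands on the product side? There are two separate molecules, and the ring is gone.

What is the small one? It is dinitrogen, `[N:5]#[N:8]`, made of N5 and N8 alone, and N5-N8 rises to a triple bond.

What is the large one? It is the open-chain ylide `CC[C:9](CC)=[S+:7][C-:1](CC#N)CC#N`, with S7 as the link between C9 and C1. C9-S7 rises to a double bond, and C9 keeps its two ethyl groups as its other neighbours.

Where are the formal charges? The reactant has none. In the ylide, S7 carries a formal positive charge and C1 a formal negative charge, with the two cyanomethyl groups still attached to C1.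

Both levels are run on one set of geometries, from B3LYP-D3(BJ)/def2-SVP; the comparison is of electronic energies in the gas phase; by reaction energy is meant the difference between the separate, relaxed molecules of the two sides.

For this step the calculation gives a reaction energy of 11.0 kcal/mol at M06-2X/def2-TZVP and of 14.3 kcal/mol at ωB97M-V/def2-TZVP: a shift of +3.3 kcal/mol.

Among the 36 steps counted for this class, shifts run from +2.2 kcal/mol to +4.1 kcal/mol in eight cases of ten, with a median of +3.4 kcal/mol; this step, one of those counted, lies inside that span.

Given a further step of the class, the class's rule gives that step's reaction energy at ωB97M-V/def2-TZVP as the one at M06-2X/def2-TZVP plus 3.4 kcal/mol, usually to within 1.2 kcal/mol, that span's farthest reach from its median; the margin tells how well the one level can stand in for the other in this class, not how accurate either is.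

For this step the rule yields 11.0 kcal/mol plus 3.4 kcal/mol, that is 14.4 kcal/mol; at ωB97M-V/def2-TZVP the calculation gives 14.3 kcal/mol, a gap of 0.1 kcal/mol, inside the margin; without the median shift the two values lie 3.3 kcal/mol apart.

How often such an estimate holds was counted on some computed cases of the class; for further cases it may hold less often.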